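Which groups sit at the reacting atoms? The left side of the step is `C[C:2](=[O:7])[C@@H:5](C1CCC1)[SiH:4](C)C`, a methyl ketone. Its carbonyl carbon C2 carries a methyl group and is double-bonded to O7. Next to it, C5 carries one hydrogen, a cyclobutyl group and the silicon atom Si4, and it is drawn as a stereocentre. Si4 in turn bears one hydrogen and two methyl groups.

What stands on the right side? The product is `C/[C:2]([O:7][SiH:4](C)C)=[CH:5]/C1CCC1`, a silyl enol ether.

The step drawn here, read from left to right, is a 1,3-shift of a silyl group from carbon to oxygen.

Which bonds are new, and which are gone? Si4-O7 is the new bond, and Si4-C5 breaks: Si4 passes from C5 to O7. C5-C2 rises to a double bond, and C2-O7 drops to a single bond.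

What do the reacting atoms look like on the product side? O7 now links C2 to Si4, as the oxygen of an enol ether. C5 has lost its silicon and is a doubly bonded carbon, and the stereocentre of the left side is gone. The drawing now fixes the double bond instead, with the methyl group on C2 and the cyclobutyl group on C5 on opposite sides.

By reaction energy is meant the difference between the reactant and the product, each at its lowest located minimum; the comparison is of electronic energies in the gas phase; only the level of the energy changes: the geometries are those of B3LYP-D3(BJ)/def2-SVP.

At B3LYP-D3(BJ)/def2-SVP this step's reaction energy is -8.1 kcal/mol; at ωB97M-V/def2-TZVP it is -10.1 kcal/mol: the reaction energy shifts by -2.0 kcal/mol.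

In this class, with 203 steps counted, the same change of level shifts the reaction energy by -1.8 kcal/mol in the median, by -2.6 kcal/mol to -0.4 kcal/mol in eight of ten; this step, one of those counted, lies inside that span.

With a further step of this class in hand, take 1.8 kcal/mol off its reaction energy at B3LYP-D3(BJ)/def2-SVP to estimate the one at ωB97M-V/def2-TZVP; the margin is 1.4 kcal/mol, as far as that span reaches from the median; such a margin covers the move from one level to the other and says nothing of the error left at the second.

Applied to this step, the rule turns -8.1 kcal/mol into -9.9 kcal/mol (less 1.8 kcal/mol); the calculation at ωB97M-V/def2-TZVP has -10.1 kcal/mol; the difference, 0.2 kcal/mol, is inside the margin.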